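`COC(=O)C[C:7]#[N+:3][S-:9].C[C:6](C)=[N:5]C(F)(F)F`

One place changes in this series: the group on C7, the carbon end of a carbon-nitrogen-sulfur chain. The groups tried there are (methoxycarbonyl)methyl, 1,3-dioxolan-2-yl, propyl and methoxymethyl. I start from the drawing, here for the first of them: `COC(=O)C[C:7]#[N+:3][S-:9].C[C:6](C)=[N:5]C(F)(F)F>>COC(=O)C[C:7]1=[N:3][S:9][C:6](C)(C)[N:5]1C(F)(F)F`. The other molecule never changes: `C[C:6](C)=[N:5]C(F)(F)F`, with two methyl groups on C6 and a trifluoromethyl group on N5.

Two bonds form in the same step, C7-N5 and S9-C6. N5-C6 drops to a single bond. C7-N3 is drawn triple in the open chain and double in the product. In each open chain N3 carries a formal plus charge and S9 a formal minus charge, and the product is drawn with neither. That product, `COC(=O)C[C:7]1=[N:3][S:9][C:6](C)(C)[N:5]1C(F)(F)F`, has a five-membered ring. Its ring atoms are C7, N3, S9, C6 and N5.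

What differs between the members sits directly on C7, one of the two carbons that take up a new bond. Three of the chains put a methylene carbon there: `COC(=O)C[C:7]#[N+:3][S-:9]`, `CCC[C:7]#[N+:3][S-:9]` and `COC[C:7]#[N+:3][S-:9]`. Beyond that methylene, the first carries an ester group, the second an ethyl end and the third a methoxy oxygen. The fourth, `[S-:9][N+:3]#[C:7]C1OCCO1`, puts a ring carbon on C7, and that carbon bears two ring oxygens. Only the propyl member has no oxygen at all.

How high is the climb to the ring-forming transition state in each case? Unless something else is named, an energy here is an electronic energy at ωB97M-V/def2-TZVP on geometries from B3LYP-D3(BJ)/def2-SVP in the gas phase and a barrier is counted from the separated molecules. In rising order of the barrier in electronic energy above the separated molecules at ωB97M-V/def2-TZVP//B3LYP-D3(BJ)/def2-SVP in the gas phase: the (methoxycarbonyl)methyl member, 2.0 kcal/mol; the 1,3-dioxolan-2-yl member, 3.3 kcal/mol, and the methoxymethyl member, 4.1 kcal/mol, about the same; the propyl member, 5.2 kcal/mol. Between them lies a range of 3.2 kcal/mol between the lowest and the highest value of the barrier in electronic energy above the separated molecules at ωB97M-V/def2-TZVP//B3LYP-D3(BJ)/def2-SVP in the gas phase in the series.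

Next comes the geometry at the top of the climb. Bond orders are Wiberg bond orders in the IAO basis, at B3LYP-D3(BJ)/def2-SVP. How far along the path does that point stand? The transition state is early in all four members. What length has C7-N5 there? In rising order of the length of C7-N5 at the transition state: the 1,3-dioxolan-2-yl member, 2.03 Å; the (methoxycarbonyl)methyl member, 2.07 Å, and the methoxymethyl member, 2.08 Å, and the propyl member, 2.10 Å, about the same. And how much of its change has S9-C6 made? In rising order of the share of its change in bond order that S9-C6 has made at the transition state: the 1,3-dioxolan-2-yl member, 25%; the (methoxycarbonyl)methyl member, 32%, and the methoxymethyl member, 32%, and the propyl member, 37%, about the same. Do the two new bonds keep level in any member? At the transition state of the (methoxycarbonyl)methyl member, S9-C6 and C7-N5 are about equally far along, and S9-C6 and C7-N5 are about equally far along at the transition state of the methoxymethyl member. How evenly does the change run across each transition state? The optimised structures give a synchronicity of 0.97 at the transition state of the (methoxycarbonyl)methyl member and a synchronicity of 0.91 at the transition state of the 1,3-dioxolan-2-yl member. Beside these stand a synchronicity of 0.89 at the transition state of the propyl member and a synchronicity of 0.96 at the transition state of the methoxymethyl member.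

Now the reaction energies, from open chain and imine to the finished ring. In the calculation, the ring closure comes to a reaction energy for the (methoxycarbonyl)methyl member of -44.7 kcal/mol in electronic energy between the separate, relaxed molecules of the two sides at ωB97M-V/def2-TZVP//B3LYP-D3(BJ)/def2-SVP in the gas phase. Next stands a reaction energy for the 1,3-dioxolan-2-yl member of -44.0 kcal/mol in electronic energy between the separate, relaxed molecules of the two sides at ωB97M-V/def2-TZVP//B3LYP-D3(BJ)/def2-SVP in the gas phase. Then comes a reaction energy for the propyl member of -41.5 kcal/mol in electronic energy between the separate, relaxed molecules of the two sides at ωB97M-V/def2-TZVP//B3LYP-D3(BJ)/def2-SVP in the gas phase. Beside it there is a reaction energy for the methoxymethyl member of -43.0 kcal/mol in electronic energy between the separate, relaxed molecules of the two sides at ωB97M-V/def2-TZVP//B3LYP-D3(BJ)/def2-SVP in the gas phase. Does the reaction energy go along with the barrier here? Among the four members, in every pair that differs in both, the lower barrier in electronic energy above the separated molecules at ωB97M-V/def2-TZVP//B3LYP-D3(BJ)/def2-SVP in the gas phase goes with the lower reaction energy between the separate, relaxed molecules of the two sides; in one further pair the barrier differs though the reaction energy does not.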